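Let us begin at the reactant end of the path, before any bond has started to change, and I want you to read the structure slowly: `C[O:5][C:9][CH2:1]c1ccccn1`. Start at the methyl group on the left. It is joined to O5, and O5 is joined to C9. Now count the bonds at C9. You find two of them, one to O5 and one to C1, and nothing else. Go on to C1. This carbon carries three things besides C9: the pyridine ring, joined through the ring carbon next to the nitrogen, one hydrogen that we leave unnamed, and the hydrogen that we will call H1.

Now put the two ends of the step side by side: `C[O:5][C:9][CH2:1]c1ccccn1>>C[O:5]/[CH:9]=[CH:1]\c1ccccn1`. The step drawn here, read from left to right, is a 1,2-shift of hydrogen in a singlet carbene. Compare the two sides and you can read the changes off the drawing. H1 has moved from C1 to C9: H1-C9 forms and H1-C1 breaks. C1 and C9 are joined by a single bond on the left and by a double bond on the right, so C1-C9 rises to a double bond. On the right, C9 carries O5, the former H1 and C1, and C1 carries the ring and its unnamed hydrogen. The six-membered ring is drawn alike on both sides, and so is the methyl group on O5.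

Two conventions for what comes. Unless the sentence names something else, read every energy as electronic energy at B3LYP-D3(BJ)/def2-SVP in the gas phase and every barrier as measured from the minimum at the reactant end of the path. Also, the bond orders are of Wiberg's kind, in the IAO basis.

Now follow H1 as it goes from C1 to C9. Keep one eye on H1-C9 and the other on H1-C1. In the calculation, the point at 3% of the stretch of the path in which the bonds change has an electronic energy at B3LYP-D3(BJ)/def2-SVP in the gas phase of 8.0 kcal/mol above the minimum at the reactant end of the path, with 1.90 Å for H1-C9 (bond order 0.05), 1.12 Å for H1-C1 (0.86).

Where does the transition state lie? The transition state lies at 57% of the stretch of the path in which the bonds change. What do H1-C9 and H1-C1 look like at that transition state? The point at 57% of the stretch of the path in which the bonds change has an electronic energy at B3LYP-D3(BJ)/def2-SVP in the gas phase of 25.2 kcal/mol above the minimum at the reactant end of the path, with 1.32 Å for H1-C9 (bond order 0.44), 1.32 Å for H1-C1 (0.45). And how high is the climb? You are looking at a 25.2 kcal/mol barrier in electronic energy above the minimum at the reactant end of the path at B3LYP-D3(BJ)/def2-SVP in the gas phase. Beside it stands a 26.9 kcal/mol barrier in electronic energy above the minimum at the reactant end of the path at ωB97M-V/def2-TZVP//B3LYP-D3(BJ)/def2-SVP in the gas phase. How far have the two bonds to H1 changed at the transition state? At the transition state the two forming and breaking bonds stand, on average, at 49% of their change in bond order; under 40% counts as early and over 60% as late, so it is central; the per cent of the stretch measures something else, the place on the way.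

Take another look at H1-C9 and H1-C1. Then, on the computed path, the point at 92% of the stretch of the path in which the bonds change has an electronic energy at B3LYP-D3(BJ)/def2-SVP in the gas phase of 0.4 kcal/mol above the minimum at the reactant end of the path, with 1.14 Å for H1-C9 (bond order 0.85), 1.69 Å for H1-C1 (0.07). The path goes on beyond the point at 92% of that stretch: the energy there is still 49.7 kcal/mol above the minimum at the product end of the path. The step as a whole has a -49.3 kcal/mol reaction energy in electronic energy between the minima at the two ends of the path at B3LYP-D3(BJ)/def2-SVP in the gas phase.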